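`CO[C:3]1=[CH:8][C:7](=O)[C@@H:6]1Cl`

Notes on one change in a ring opening. Each reactant is drawn with a four-membered ring. Going round it, C3 carries a methoxy group and a double bond to C8, C8 carries one hydrogen, C7 is the carbonyl carbon, and C6 carries one hydrogen and the group that varies. That group sits on an atom of the bond that breaks. In `CO[C:3]1=[CH:8][C:7](=O)[C@@H:6]1Cl` a chloro group stands directly on C6. In `COC1=CC(=O)[C@@H]1CC#N` a cyanomethyl group stands there, attached through its methylene, with the cyano group one carbon further off. The chloro step as drawn is `CO[C:3]1=[CH:8][C:7](=O)[C@@H:6]1Cl>>CO/[C:3]([CH:8]=[C:7]=O)=[CH:6]/Cl`, and the cyanomethyl step is `CO[C:3]1=[CH:8][C:7](=O)[C@@H:6]1CC#N>>CO/[C:3]([CH:8]=[C:7]=O)=[CH:6]/CC#N`. C7-C6 breaks, C7-C8 and C3-C6 each rise to a double bond, and C8-C3 drops to a single bond.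

The forecaster mistakenly pictured each group rotating outward as C7-C6 breaks, though in the steps as drawn each rotates inward and ends cis to C8. From that mistaken picture, the forecaster reasoned that the lone pairs of the chloro group would stabilize the transition state. It also expected the carbonyl at C7 and the polarized carbon-chlorine bond to leave the chloro reactant somewhat destabilized. The cyanomethyl group should behave as a plain alkyl group at C6. The forecaster thought the cyano group would be too remote to matter. The forecaster concluded that the chloro member would have the lower barrier by a clear margin.

What follows is electronic energy at ωB97M-V/def2-TZVP on geometries from B3LYP-D3(BJ)/def2-SVP in the gas phase wherever nothing else is named, with each barrier counted from the reactant at its lowest located minimum. Now the two barriers: the blind forecast that the chloro member would have the lower barrier does not hold: the barrier in electronic energy above the reactant at its lowest located minimum at ωB97M-V/def2-TZVP//B3LYP-D3(BJ)/def2-SVP in the gas phase for the chloro member, 32.8 kcal/mol, is higher than that for the cyanomethyl member, 30.3 kcal/mol. The barrier in electronic energy above the reactant at its lowest located minimum at ωB97M-V/def2-TZVP//B3LYP-D3(BJ)/def2-SVP in the gas phase of the chloro member lies 2.5 kcal/mol above that of the cyanomethyl member. The blind forecast of 4.0 kcal/mol for the gap by which the chloro member would lie below the other, both barriers taken in electronic energy above the reactant at its lowest located minimum at ωB97M-V/def2-TZVP//B3LYP-D3(BJ)/def2-SVP in the gas phase, came out 6.5 kcal/mol too large.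

Next come the transition states. The bond to ask about is C7-C6, and then the charges on its two carbons. The bond orders are of Wiberg's kind, in the IAO basis and the charges are IAO charges, at B3LYP-D3(BJ)/def2-SVP. The two members are about the same in the share of its change in bond order that C7-C6 has made and the charge on C7, all at the transition state. In the calculation, the transition state is late in both members. C6 is the atom that carries the varied group. The optimised structures show C6 with a charge of -0.29 e at the transition state of the chloro member, beside C6 with a charge of -0.27 e at the transition state of the cyanomethyl member.

At the end of the step, the reaction energy in electronic energy between the separate, relaxed molecules of the two sides at ωB97M-V/def2-TZVP//B3LYP-D3(BJ)/def2-SVP in the gas phase for the cyanomethyl member, 4.4 kcal/mol, is higher than that for the chloro member, 3.2 kcal/mol. For comparison, the calculation also finds that the barrier in electronic energy above the reactant at its lowest located minimum at B3LYP-D3(BJ)/def2-SVP in the gas phase for the chloro member, 29.8 kcal/mol, is higher than that for the cyanomethyl member, 27.2 kcal/mol.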